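What bonds change in `N#Cc1ccc(-c2cccc(-[c:7]3[n:1][s:6][c:9](=O)[o:5]3)c2)cc1>>N#Cc1ccc(-c2cccc([C:7]#[N+:1][S-:6])c2)cc1.O=[C:9]=[O:5]`, and how high is the barrier of this step?

Two bonds have to break, C7-O5 and S6-C9, and no bond between separate atoms has to be made. Both of them lie in the same ring, so let us walk round it. The ring has five members: C7 is joined to N1, N1 to S6, S6 to C9, C9 to O5, and O5 back to C7. C9 also bears an oxygen atom outside the ring, the carbonyl oxygen. C7 bears the aryl substituent: a benzene ring that carries, meta to C7, a second benzene ring with the cyano group para to the link.

Now cut the two bonds on the drawing. C9 is then attached only to O5 and the carbonyl oxygen, so this fragment is carbon dioxide, and C9-O5 rises to a double bond. The other fragment is the chain from C7 through N1 to S6, still attached to the aryl substituent. In it C7-N1 is drawn as a triple bond, with a formal positive charge on N1 and a formal negative charge on S6. The nitrogen-sulfur bond stays in place, and so do the two benzene rings and the cyano group. One reactant thus gives two products, and the five-membered ring exists in neither of them.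

The height of the barrier cannot be read off the drawing; that takes the calculation.

No structure was relaxed in a solvent: each number there rests on single points at the gas-phase geometries and is set against the gas phase; energies are electronic, at B3LYP-D3(BJ)/def2-SVP, the barrier counted from the minimum at the reactant end of the path; 0.5 kcal/mol or less counts as about the same.

The fragmentation of the ring has a barrier of 34.1 kcal/mol in the gas phase in the calculation.

In acetonitrile the conductor-like model lowers the barrier by 1.3 kcal/mol and SMD lowers it by 1.7 kcal/mol.

In toluene the conductor-like model lowers the barrier by 0.6 kcal/mol and SMD lowers it by 1.0 kcal/mol.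

Acetonitrile leaves the barrier 0.7 kcal/mol below where toluene leaves it, both in the conductor-like model.

The charges are IAO charges.

The labelled atoms are C7, N1, S6, C9 and O5, the atoms of the ring as drawn, and at them C7-O5 and S6-C9 break, while C7-N1 becomes the triple bond of the drawn product and C9-O5 rises to a double bond.

At the transition state the labelled atoms bear 0.20 e less charge, signs aside, than at the reactant end of the path.

In every 100 steps computed alike whose labelled atoms bear over 0.10 e less charge, signs aside, at the transition state, acetonitrile in the conductor-like model lowers the barrier in 31, raises it in 34 and leaves it about the same in 35: this step belongs to the 31 with the lower barrier; in SMD acetonitrile lowers this step's barrier. B3LYP-D3(BJ)/def2-SVP puts this step's gas-phase barrier too low: on the same geometries ωB97M-V/def2-TZVP gives 41.8 kcal/mol.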